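What happens to the cycloaddition barrier of `[CH2:9]=[CH:5][C:7](=[CH2:4])F` with `C=C(C)C=O` when the fluoro group on C7 is exchanged for a methyl group, giving `C=CC(=C)C`?

The fluoro member is drawn as `F[C:7]([CH:5]=[CH2:9])=[CH2:4].C[C:1](C=O)=[CH2:3]>>C[C@:1]1(C=O)[CH2:4][C:7](F)=[CH:5][CH2:9][CH2:3]1`, and the methyl member as `C[C:7]([CH:5]=[CH2:9])=[CH2:4].C[C:1](C=O)=[CH2:3]>>C[C:7]1=[CH:5][CH2:9][CH2:3][C@@:1](C)(C=O)[CH2:4]1`. The group that varies sits on C7, which forms no new bond to another atom and stands next to C4. The partner carries a methyl group and a formyl group on C1, while C3, C4 and C9 are unsubstituted methylene ends. Two bonds form, C9-C3 and C4-C1, and a six-membered ring closes. C5-C7 rises to a double bond. C9-C5 drops to a single bond, C7-C4 drops to a single bond and C3-C1 drops to a single bond.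

The forecaster reasoned that the methyl group would push the diene's occupied frontier orbital up and strengthen the polar interaction with the dienophile. The forecaster argued that fluorine would make the diene a poorer electron donor and weaken the charge transfer at the transition state. The forecaster expected the methyl member to have the lower barrier and guessed a definite gap between the two.

The setting, unless another is named: electronic energy, ωB97M-V/def2-TZVP//B3LYP-D3(BJ)/def2-SVP, the gas phase, with a barrier measured from the separated molecules. On the direction of the effect, the blind forecast that the methyl member would have the lower barrier holds: the barrier in electronic energy above the separated molecules at ωB97M-V/def2-TZVP//B3LYP-D3(BJ)/def2-SVP in the gas phase for the fluoro member, 20.8 kcal/mol, is higher than that for the methyl member, 19.3 kcal/mol. The blind forecast of 1.5 kcal/mol for the gap by which the methyl member would lie below the other, both barriers taken in electronic energy above the separated molecules at ωB97M-V/def2-TZVP//B3LYP-D3(BJ)/def2-SVP in the gas phase, came out exactly right, which counts as a hit. In the calculation, the barrier in electronic energy above the separated molecules at ωB97M-V/def2-TZVP//B3LYP-D3(BJ)/def2-SVP in the gas phase of the fluoro member lies 1.5 kcal/mol above that of the methyl member.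

At the transition state, the reacting atoms of the fluoro member form a ring of six atoms, endo, with the formyl C=O s-cis to C3-C1; those of the methyl member form a ring of six atoms, endo, with the formyl C=O s-cis to C3-C1. The bond orders are of Wiberg's kind, in the IAO basis, at B3LYP-D3(BJ)/def2-SVP. The bond to ask about now is C4-C1, which forms at the carbon bonded to C7. C9-C3 is further along than C4-C1 at the transition state of the fluoro member, and at the transition state of the methyl member, C4-C1 is less advanced than C9-C3. Set side by side, the two members are about the same in the mean share of their change in bond order that the two forming bonds have made, the share of its change in bond order that C9-C3 has made, the share of its change in bond order that C4-C1 has made and the synchronicity, all at the transition state. As for the position along the path, the transition state is early in both members.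

At the end of the step, the reaction energy in electronic energy between the separate, relaxed molecules of the two sides at ωB97M-V/def2-TZVP//B3LYP-D3(BJ)/def2-SVP in the gas phase for the methyl member, -43.5 kcal/mol, and that for the fluoro member, -43.3 kcal/mol, are about the same. Turning to the geometry's own level, the barrier in electronic energy above the separated molecules at B3LYP-D3(BJ)/def2-SVP in the gas phase for the methyl member, 11.4 kcal/mol, is lower than that for the fluoro member, 13.5 kcal/mol.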